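`C[C:2](C)=[CH:4][CH2:5][O:1][S@@:8](=O)c1ccc(F)cc1`

C2-S8 and C5-O1 are the bonds at stake in `C[C:2](C)=[CH:4][CH2:5][O:1][S@@:8](=O)c1ccc(F)cc1>>C[C:2](C)([CH:4]=[CH2:5])[S:8](=O)(c1ccc(F)cc1)=[O:1]`.

As drawn, from left to right, this step is a [2,3] rearrangement of an allyl sulfinate to an allyl sulfone.

What does the reactant carry at its reacting atoms? S8 is a stereocentre as drawn, and it bears one oxo oxygen, a phenyl ring with fluorine para to sulfur, and O1. O1 links S8 to the methylene carbon C5. C5 is joined to C4, which bears one hydrogen and a double bond to C2. C2 carries two methyl groups and no hydrogen.

Which atoms make up the reacting ring? At the saddle point S8, O1, C5, C4 and C2 form a ring of five atoms.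

What changes at the oxygen end of the chain? C5-O1 breaks. C4-C5 rises to a double bond, and C5 is now a terminal methylene. O1-S8 rises to a double bond, and O1 is now the second oxo oxygen on S8, the sulfur of a sulfone.

What changes at the other end? C2-S8 forms as a new bond between sulfur and the carbon with the two methyl groups. C2-C4 drops to a single bond, and C2 now bears sulfur, two methyl groups and a vinyl group.

Gas phase, electronic energies, barriers from the reactant at its lowest located minimum; the geometries come from B3LYP-D3(BJ)/def2-SVP.

This step's barrier reads 35.1 kcal/mol at M06-2X/def2-TZVP and 33.2 kcal/mol at ωB97M-V/def2-TZVP, a move by -1.9 kcal/mol. The median move among 98 steps of its class computed alike is -1.5 kcal/mol; eight of ten of those steps lie between -1.9 kcal/mol and -1.1 kcal/mol: this step lies at the lower edge of that span. For a next step of this class computed alike, add the class's median to its barrier at M06-2X/def2-TZVP and allow 0.4 kcal/mol either way for the barrier at ωB97M-V/def2-TZVP: no fewer than eight of ten counted steps lay within the allowance. For this step the sum of 35.1 kcal/mol and the median is 33.6 kcal/mol; the barrier at ωB97M-V/def2-TZVP is 33.2 kcal/mol, 0.4 kcal/mol away, within the allowance; without the median the distance is 1.9 kcal/mol. None of the 98 steps counted is this step.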